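`c1([C@@H]2[C@H]3/C(=N\OC)[C@H](CCC3)[C@H](c3ccccc3)[N:2]2C)ccccc1.c1cc(F)ccc1[CH2:6][Br:7]`

Two bonds change in this step, N2-C6 and C6-Br7, and you can read both off the drawing: `c1([C@@H]2[C@H]3/C(=N\OC)[C@H](CCC3)[C@H](c3ccccc3)[N:2]2C)ccccc1.c1cc(F)ccc1[CH2:6][Br:7]>>CO/N=C1\[C@H]2CCC[C@@H]1[C@H](c1ccccc1)[N@+:2](C)([CH2:6]c1ccc(F)cc1)[C@@H]2c1ccccc1.[Br-:7]`. N2-C6 forms and C6-Br7 breaks. In kind, the step is a substitution of halide by a tertiary amine.

What stands on the reacting atoms? N2 carries a methyl group and two ring carbons, and each of those ring carbons bears a phenyl group. C6 is a methylene carbon that bears Br7 and a fluorophenyl ring. On the product side, N2 carries a formal positive charge, and Br7 is a bromide ion. Let's call the amine the substrate and the other molecule the fluorobenzyl bromide.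

Three things are open for you. How far apart are N2, C6 and Br7 at the saddle? Which partner gives up charge? And how high does the barrier lie?

You need two reference lengths for the comparison. The calculation shows a C6-Br7 separation of 1.96 Å at the reactant end, and for the other bond N2-C6 measuring 1.55 Å at the path's end. Now look at the transition state, where you find N2-C6 of length 2.05 Å and C6-Br7 at 2.64 Å in the transition structure. How does the nitrogen stand against the bromine across C6? The optimised structure shows an angle N2-C6-Br7 of 151° at the saddle.

Lengths are one measure, and bonding is another. GFN2-xTB provided charges and Wiberg bond orders. How much bonding do the two carry? You get N2-C6 with a bond order of 0.34 at the saddle point and C6-Br7 with a bond order of 0.43.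

Which partner gives up charge, then? The substrate has given up charge at the transition state, and the fluorobenzyl bromide has taken up charge at the saddle point.

That leaves the energy. A neural network potential named OrbMol v2 yielded structures and energies. Keep one convention in mind: values are gas-phase free energy (low modes treated after Grimme, at 298 K and 1 atm), counted from the separate molecules, unless said otherwise. So how high is it? The calculation yields a barrier that comes to 49.6 kcal/mol. A single starting conformer stands behind the barrier. The potential aims to copy ωB97M-V in def2-TZVPD.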